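`[H]/N=[C:3](/[C:1](=C)[C:7](=C)C)[NH2:5]`

An amino group and an imine nitrogen share one carbon, C3, and that carbon is bonded to a branched diene: `[H]/N=[C:3](/[C:1](=C)[C:7](=C)C)[NH2:5]>>C=[C:7](C)[NH2:5].C=[C:1]=[C:3]=N`. A carbon-nitrogen bond forms, a carbon-carbon bond breaks, a carbon-nitrogen bond breaks and a carbon-carbon single bond becomes a double bond: this step and the other members of its class, steps that start from one molecule, taken from two public data sets and computed anew, share this pattern of bonds. The class takes in which changing bonds share an atom and leaves out all else in a structure; in size the members go up to 10 non-hydrogen atoms. The reactant is an amidine whose central carbon, C3, bears the amino nitrogen N5, an imine nitrogen with its one hydrogen, and C1. C1 carries a terminal methylene group through a double bond and is joined to C7 by a single bond. C7 bears a second terminal methylene group, also through a double bond, and a methyl group. C1 and C7 are the two inner carbons of the diene. N5 and C7 are unbonded in the reactant, with C3 and C1 lying between them along the chain. One molecule gives two in this step. The C3-N5 bond breaks, the C1-C7 bond breaks, and the new C7-N5 bond forms, while C3-C1 rises to a double bond. At the saddle point the reacting atoms C1, C3, N5 and C7 form a ring of four atoms. In the enamine `C=[C:7](C)[NH2:5]`, C7 now bears the amino group. In the second product, `C=[C:1]=[C:3]=N`, C1 and C3 each now carry two double bonds, in a cumulated chain that ends at the imine nitrogen. The geometries come from B3LYP-D3(BJ)/def2-SVP; the barriers, electronic energies in the gas phase, count from the minimum at the reactant end of the path. This step's barrier reads 94.0 kcal/mol at B3LYP/def2-SVP and 94.2 kcal/mol at B3LYP-D3(BJ)/def2-SVP, a move by +0.2 kcal/mol. Eight of ten of the 419 steps of its class computed alike show a move between -1.5 kcal/mol and +0.1 kcal/mol, with a median of -0.5 kcal/mol: this step lies over the upper end of that span. The class's median move is small, -0.5 kcal/mol, so it is the allowance that counts; for a next step of this class computed alike, add the class's median to its barrier at B3LYP/def2-SVP and allow 1.0 kcal/mol either way for the barrier at B3LYP-D3(BJ)/def2-SVP: of the steps counted, eight of ten or more bear that out. With nothing added this step's barriers at B3LYP/def2-SVP and at B3LYP-D3(BJ)/def2-SVP lie 0.2 kcal/mol apart; once the median is added the distance is 0.7 kcal/mol (the sum: 93.5 kcal/mol): within the allowance; here the barrier at B3LYP/def2-SVP taken as it is lies nearer than the sum; that allowance is the span's longer side from the median: a step can lie beyond the end nearer the median and within the allowance. This step is one of the 419 steps counted.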